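Look at what sits on the reacting atoms in `N[C:5](O)([C:8](=O)O)[CH2:2][OH:4]`. C5 is a quaternary carbon that carries an amino group, a hydroxyl group, the carboxylic acid carbon C8 and the methylene carbon C2. C2 in turn bears the hydroxyl oxygen O4. The products are `N[C:5](O)=[CH2:2]` and `O=[C:8](O)[OH:4]`. Setting the drawings side by side, C8-O4 forms, C5-C8 breaks and C2-O4 breaks, while C5-C2 rises to a double bond. The four atoms O4, C2, C5 and C8 make up a four-membered ring at the saddle point, and the hydroxyl group is handed across it from the methylene carbon to the acid carbon.

What would one guess from the drawings alone? The forecaster reasoned that a four-membered ring of reacting atoms gives poor overlap, so the barrier should be high. It thought that cutting a carbon-oxygen single bond at a plain methylene carbon would be costly as well. The forecaster argued that the amino and hydroxyl groups on C5 should push electrons toward C2 only once O4 begins to leave. The forecaster concluded that the bond from C2 to O4 would therefore be strongly stretched at the saddle point. It expected the new bond from O4 to C8 to be still long there and only partly made, so that the breaking bond would be the further along of the two.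

Now the geometry. The calculated saddle point shows 1.58 Å for C8-O4 and 1.88 Å for C5-C8 and 1.97 Å for C2-O4 at the transition state. For the new bond to the acid carbon, the forecast of 2.05 Å for C8-O4 came out 0.47 Å too long. For the bond that O4 gives up, the forecast of 1.95 Å for C2-O4 came out 0.02 Å too short, which counts as a hit.

Distances of different bond types are awkward to set against each other, and bond orders serve here; by bond order is meant the Wiberg bond order in the IAO basis, by charge the IAO charge, at B3LYP-D3(BJ)/def2-SVP on the data set's geometries. The calculation gives a bond order of 0.67 for C8-O4 at the transition state, with a bond order of 0.48 for C5-C8 and a bond order of 0.38 for C2-O4. Turned into shares of each bond's change between reactant and product: C8-O4 has made 63% of its change in bond order, and C2-O4 has made 61% of its change in bond order. On the two bonds to O4, the blind forecast that C2-O4 would be further along than C8-O4 at the transition state stays open: the calculation does not settle it. For the carbon-carbon bond, C5-C8 has made 46% of its change in bond order at the transition state, and at the transition state, C5-C8 is less advanced than C8-O4. The bond that becomes the alkene has a bond order of 1.25 for C5-C2 at the transition state. As for which side the saddle point looks like, the transition state is central.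

How is the charge spread over the ring? The calculation puts a charge of -0.52 e on O4 at the transition state and a charge of 0.58 e on C8, the two atoms that are joining up. On the alkene carbons it gives a charge of 0.19 e on C5 and a charge of -0.07 e on C2.

That leaves the energies, and a word on conventions: unless something else is named, an energy here is an electronic energy at B3LYP-D3/TZVP in the gas phase, and a barrier is counted from the reactant as the data set optimised it on its own. The energies are the RGD1 data set's own, at B3LYP-D3/TZVP; the set assigned the saddle point to this reaction with a trained classifier and reports no path followed from it at a DFT level; bond orders and charges are ours, at B3LYP-D3(BJ)/def2-SVP on the data set's geometries. For the fragmentation the calculation gives a 68.5 kcal/mol barrier in electronic energy at B3LYP-D3/TZVP in the gas phase (above the reactant as the data set optimised it on its own). On that number, the blind forecast of 55.0 kcal/mol for the barrier in electronic energy at B3LYP-D3/TZVP in the gas phase (above the reactant as the data set optimised it on its own) came out 13.5 kcal/mol too low. How do the two sides compare? The calculation gives a reaction energy of 19.2 kcal/mol in electronic energy at B3LYP-D3/TZVP in the gas phase (between the molecules of the two sides, each as the data set optimised it on its own). For the back reaction, in which the two products recombine, it gives a 49.3 kcal/mol reverse barrier in electronic energy at B3LYP-D3/TZVP in the gas phase (above the separate products, each as the data set optimised it on its own).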